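In `C/[N:5]=[N:3]/N` N3 carries an amino group and N5 a methyl group, and the two nitrogens share a double bond. In `C[CH2:7][CH:9]=O` C9 is the formyl carbon and C7 is the methylene carbon of the ethyl group, joined to C9 by a single bond. The step as drawn leads to `C[N:5]([N:3](N)[CH:9]=O)[CH2:7]C`, in which N5 carries the methyl and ethyl groups and N3 the amino and formyl groups. C7-N5 forms, C9-N3 forms, C7-C9 breaks, and N3-N5 drops to a single bond. In the transition state C7, C9, N3 and N5 make up a ring of four atoms.

The forecaster reasoned that such a four-center insertion would be thermally very unfavorable, since the strong carbon-carbon sigma bond should overlap poorly with the nitrogen pi system. The forecaster expected attack of the amino-bearing N3 on the electrophilic C9 as the first motion. C7 would then slip across to N5, so C9-N3 should form ahead of the C7-C9 cleavage. Such staggering should give a path in two stages, and the forecaster judged that the transition state would sit midway.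

For the calculation, the level is B3LYP-D3(BJ)/def2-SVP in the gas phase and the energies are given in electronic energy, unless something else is named; a barrier is counted from the complex of the two partners. By bond order is meant the Wiberg bond order in the IAO basis. The atoms to look at are C7, N5, C9 and N3: 1% into the stretch of the path in which the bonds change, the electronic energy at B3LYP-D3(BJ)/def2-SVP in the gas phase stands at 35.3 kcal/mol above the complex of the two partners; C7-N5 is 2.52 Å long (bond order 0.01), C9-N3 is 2.15 Å long (0.10), C7-C9 is 1.64 Å long (0.93).

Where does the transition state lie? The transition state comes at 37% of the stretch of the path in which the bonds change. The blind forecast that the transition state would be central holds: judged by how far the bond changes have come at the transition state, 45% on average (under 40% early, over 60% late), the transition state is central; the per cent of the stretch says where it lies on the way, which is another measure. How do C7-N5, C9-N3 and C7-C9 stand at that place? 37% into the stretch of the path in which the bonds change, the electronic energy at B3LYP-D3(BJ)/def2-SVP in the gas phase stands at 89.9 kcal/mol above the complex of the two partners; C7-N5 is 2.36 Å long (bond order 0.25), C9-N3 is 1.65 Å long (0.64), C7-C9 is 2.06 Å long (0.45).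

How high is the climb? The calculation gives a barrier in electronic energy above the complex of the two partners at ωB97M-V/def2-TZVP//B3LYP-D3(BJ)/def2-SVP in the gas phase that comes to 93.7 kcal/mol. Beside it stands a barrier in electronic energy above the complex of the two partners at B3LYP-D3(BJ)/def2-SVP in the gas phase that comes to 89.9 kcal/mol. The blind forecast of 60.0 kcal/mol for the barrier in electronic energy above the complex of the two partners at B3LYP-D3(BJ)/def2-SVP in the gas phase came out 29.9 kcal/mol too low.

Do C9-N3 and C7-C9 change together or one after the other? The blind forecast that C9-N3 would change before C7-C9 along the path does not hold: along the path C7-C9 and C9-N3 change together. C9-N3 is half changed at 35% of the stretch of the path in which the bonds change, and C7-C9 is half changed at 35% of that stretch. Turning to C7-N5, at the transition state, C7-N5 is less advanced than C9-N3. Regarding the overall form of the path, the blind forecast that the path would run in two stages does not hold: the path runs in one stage.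

The bond to look at next is C7-N5, along with C7-C9: 49% into the stretch of the path in which the bonds change, the electronic energy at B3LYP-D3(BJ)/def2-SVP in the gas phase stands at 82.3 kcal/mol above the complex of the two partners; C7-N5 is 2.28 Å long (bond order 0.50), C9-N3 is 1.52 Å long (0.84), C7-C9 is 2.23 Å long (0.19). At 49% of that stretch the path is not yet at its end: the energy there lies 88.7 kcal/mol above the minimum at the product end of the path. The calculation gives a reaction energy of -6.4 kcal/mol in electronic energy between the minima at the two ends of the path at B3LYP-D3(BJ)/def2-SVP in the gas phase.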